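Start with what sits on the reacting atoms in this drawing: `c1cc([C@H:4]([CH:8]=[CH2:9])[O:6][C:1]#[N:5])ccn1>>c1cc(/[CH:4]=[CH:8]/[CH2:9][N:5]=[C:1]=[O:6])ccn1`. As drawn, from left to right, this step is a [3,3]-sigmatropic rearrangement of an allylic cyanate or thiocyanate to an isocyanate or isothiocyanate.

What does C4 carry in the reactant? You can count four groups: a hydrogen, a pyridine ring joined through the ring carbon opposite its nitrogen, a vinyl group made up of C8 and C9, and the oxygen O6. These four are all different, and C4 is drawn as a stereocentre with one defined configuration. What sits next to C4 on either side? On one side, C8 bears one hydrogen and is double-bonded to C9, a methylene end with two hydrogens. On the other side, O6 links C4 to the cyano group, where C1 is triple-bonded to N5. The pyridine ring stands unchanged on both sides of the arrow, and you can leave it out of the bond count.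

Now, which bonds change? One bond forms and one breaks. N5-C9 forms, joining the nitrogen of the cyano group to the methylene end. O6-C4 breaks, freeing the oxygen from the carbon that bears the pyridine ring. The four remaining changes are changes of order. C1-O6 rises to a double bond, and N5-C1 drops from a triple to a double bond. C4-C8 rises to a double bond, and C8-C9 drops to a single bond. And at the saddle point? There the reacting atoms C4, C8, C9, N5, C1 and O6 form a ring of six.

What do you find new in the product, `[O:6]=[C:1]=[N:5][CH2:9]/[CH:8]=[CH:4]/c1ccncc1`? An isocyanate group now hangs on C9 through N5, and the pyridine ring now sits on a trans double bond at C4.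

Electronic energies in the gas phase, barriers from the reactant at its lowest located minimum; both levels on geometries from B3LYP-D3(BJ)/def2-SVP. Between B3LYP/def2-SVP and B3LYP-D3(BJ)/def2-SVP this step's barrier moves by -1.3 kcal/mol: from 12.0 kcal/mol to 10.7 kcal/mol. Over 165 steps of the class, computed alike, that change has a median of -1.8 kcal/mol; its middle eight tenths run from -2.7 kcal/mol to -0.8 kcal/mol: this step lies inside that span. For a next step of this class computed alike: add the class's median to the barrier at B3LYP/def2-SVP and allow for 1.0 kcal/mol: so near the sum came to the barrier at B3LYP-D3(BJ)/def2-SVP in eight of ten or more of these steps. On this step itself 12.0 kcal/mol with the median added gives 10.2 kcal/mol, 0.5 kcal/mol from the 10.7 kcal/mol at B3LYP-D3(BJ)/def2-SVP: within that allowance.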